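Question: for the addition of `[O:2]=[CH:3]C(F)(F)F` to `C/[CH:1]=[CH:4]/[CH:5]=[CH:7]/OC`, how high is the barrier, and how does its value differ among the levels applied to the same optimised structures?

Answer. At the saddle point the reacting atoms form a ring of six: C1, C4, C5 and C7 from the methoxy-substituted chain, C3 and O2 from the aldehyde. The labelled reaction is `CO/[CH:7]=[CH:5]/[CH:4]=[CH:1]/C.FC(F)(F)[CH:3]=[O:2]>>CO[C@H:7]1[CH:5]=[CH:4][C@@H:1](C)[C@@H:3](C(F)(F)F)[O:2]1`. Reading it off the drawn structures, two bonds form. C1, the chain carbon that bears the methyl group, is joined to the carbonyl carbon, and C1-C3 is a new bond. C7, the carbon that bears the methoxy group, is joined to the carbonyl oxygen, and C7-O2 is a new bond. Within the chain, C1-C4 drops to a single bond and C5-C7 drops to a single bond, while C4-C5 rises to a double bond. In the aldehyde, C3-O2 drops to a single bond. The product `CO[C@H:7]1[CH:5]=[CH:4][C@@H:1](C)[C@@H:3](C(F)(F)F)[O:2]1` is a six-membered heterocycle with the trifluoromethyl group on C3, next to the methyl-bearing C1. The approach located in the calculation is the endo one.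

The saddle point and the minima on both sides were optimised at B3LYP-D3(BJ)/def2-SVP in the gas phase; every other level enters as a single point on those structures. Two things are open. What does each change of level do to the barrier of this step? And what value does the barrier take at each level?

A convention is needed before any energy: energies are given in electronic energy at B3LYP-D3(BJ)/def2-SVP in the gas phase, unless something else is named, and a barrier is counted from the separated molecules.

The shifts come first, one change of level at a time. With the same method name and the other basis set, going from B3LYP-D3(BJ)/def2-SVP to B3LYP-D3(BJ)/def2-TZVP//B3LYP-D3(BJ)/def2-SVP, in electronic energy in the gas phase, raises the barrier, counted from the separated molecules, by 5.2 kcal/mol. Next, going from B3LYP-D3(BJ)/def2-SVP to M06-2X/6-31G(d)//B3LYP-D3(BJ)/def2-SVP, in electronic energy in the gas phase, raises the barrier, counted from the separated molecules, by 2.0 kcal/mol. For the third change, going from B3LYP-D3(BJ)/def2-SVP to M06-2X/def2-TZVP//B3LYP-D3(BJ)/def2-SVP, in electronic energy in the gas phase, raises the barrier, counted from the separated molecules, by 5.9 kcal/mol. For the fourth, going from B3LYP-D3(BJ)/def2-SVP to ωB97X-D/def2-TZVP//B3LYP-D3(BJ)/def2-SVP, in electronic energy in the gas phase, raises the barrier, counted from the separated molecules, by 7.8 kcal/mol.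

Now the barriers themselves, in the same order of levels: on the geometries optimised at B3LYP-D3(BJ)/def2-SVP, the saddle point's and those of the minima on both sides, the barrier in electronic energy above the separated molecules in the gas phase comes to 4.5 kcal/mol at B3LYP-D3(BJ)/def2-SVP, 9.7 kcal/mol at B3LYP-D3(BJ)/def2-TZVP, 6.5 kcal/mol at M06-2X/6-31G(d), 10.4 kcal/mol at M06-2X/def2-TZVP and 12.3 kcal/mol at ωB97X-D/def2-TZVP.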